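`COC(=O)[CH:8]=[N+:2]=[N-:9].CC[C:6](C)=[S:5]`

Looking at this as a synthetic chemist, I start with what sits at the reacting atoms. C8 of the diazo partner carries an ester group and one hydrogen, and it is joined to the positive nitrogen N2, which leads on to the negative end nitrogen N9. In the other partner, C6 is double-bonded to S5 and carries a methyl group and an ethyl group. The reaction as drawn is `COC(=O)[CH:8]=[N+:2]=[N-:9].CC[C:6](C)=[S:5]>>CC[C@:6]1(C)[N:9]=[N:2][C@H:8](C(=O)OC)[S:5]1`. As drawn, from left to right, this step is a 1,3-dipolar cycloaddition of a diazo compound to a thiocarbonyl group. Two bonds form, C8-S5 and N9-C6. C8-N2 drops to a single bond, and S5-C6 drops to a single bond. The product has a five-membered ring.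

How high is the barrier to that ring? One saddle point can be quoted as several numbers, so which number do I write in my notebook, and where does the count start? Unless something else is named, an energy here is an electronic energy at ωB97M-V/def2-TZVP on geometries from B3LYP-D3(BJ)/def2-SVP in the gas phase, and a barrier is counted from the separated molecules. On that footing the step has a barrier in electronic energy above the separated molecules at ωB97M-V/def2-TZVP//B3LYP-D3(BJ)/def2-SVP in the gas phase that comes to 10.0 kcal/mol.

Now I go through the kinds of energy one at a time. Zero-point energy comes next, and going from electronic energy to electronic energy with zero-point energy at B3LYP-D3(BJ)/def2-SVP in the gas phase raises the barrier, counted from the separated molecules, by 1.5 kcal/mol. Enthalpy is the following kind, and going from electronic energy to enthalpy at B3LYP-D3(BJ)/def2-SVP in the gas phase moves the barrier, counted from the separated molecules, by 0.9 kcal/mol, which counts as about the same. For free energy the calculation arrives at a barrier in free energy (harmonic, 1 atm) above the separated molecules at ωB97M-V/def2-TZVP//B3LYP-D3(BJ)/def2-SVP in the gas phase that comes to 25.6 kcal/mol.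

The soft vibrations get a treatment of their own. In the scheme after Grimme, the entropy of each vibration lies between that of a harmonic oscillator and that of a free rotor, the softer vibrations lying closer to the rotor, while zero-point energy and enthalpy stay harmonic. With that scheme the step has a barrier in free energy (low modes after Grimme, 1 atm) above the separated molecules at ωB97M-V/def2-TZVP//B3LYP-D3(BJ)/def2-SVP in the gas phase that comes to 25.7 kcal/mol.

The standard state is the last switch on my list. The harmonic treatment then gives a barrier in free energy (harmonic, 1 M) above the separated molecules at ωB97M-V/def2-TZVP//B3LYP-D3(BJ)/def2-SVP in the gas phase that comes to 23.7 kcal/mol. The scheme after Grimme then gives a barrier in free energy (low modes after Grimme, 1 M) above the separated molecules at ωB97M-V/def2-TZVP//B3LYP-D3(BJ)/def2-SVP in the gas phase that comes to 23.8 kcal/mol.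

Every barrier so far starts from the separated molecules. The two partners also form a complex, and that complex is a second place to start. Counted from there, the step has a barrier in electronic energy above the complex of the two partners at ωB97M-V/def2-TZVP//B3LYP-D3(BJ)/def2-SVP in the gas phase that comes to 15.1 kcal/mol. The free-energy count from the same place shows a barrier in free energy (harmonic, 1 M) above the complex of the two partners at ωB97M-V/def2-TZVP//B3LYP-D3(BJ)/def2-SVP in the gas phase that comes to 19.5 kcal/mol. Counted from the complex of the two partners the barrier in electronic energy at B3LYP-D3(BJ)/def2-SVP in the gas phase is 7.7 kcal/mol higher than counted from the separated molecules. The depth of the complex is no sharp number here: in a double-zeta basis close partners borrow each other's basis functions, and that lowers both the complex and the transition state by a few kcal/mol against the separated molecules.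

Where does the step lead? The path has a reaction energy of -15.4 kcal/mol in electronic energy between the minima at the two ends of the path at B3LYP-D3(BJ)/def2-SVP in the gas phase. The step shows a reaction energy of -22.5 kcal/mol in electronic energy between the minima at the two ends of the path at ωB97M-V/def2-TZVP//B3LYP-D3(BJ)/def2-SVP in the gas phase.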